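`CCOC(=O)[C:6]1=[CH:3][CH2:9][S:1](=O)(=O)[C@H:8]1C`

Which molecules stand on the two sides of this step, which bonds change between them, and how large is its reaction energy? An ethyl ester group sits on C6 and a methyl group on the neighbouring ring carbon C8 in the reaction as drawn: `CCOC(=O)[C:6]1=[CH:3][CH2:9][S:1](=O)(=O)[C@H:8]1C>>CCOC(=O)/[C:6]([CH:3]=[CH2:9])=[CH:8]/C.O=[S:1]=O`. The step drawn here, read from left to right, is a cheletropic loss of sulfur dioxide from a 3-sulfolene to a diene. The reactant, `CCOC(=O)[C:6]1=[CH:3][CH2:9][S:1](=O)(=O)[C@H:8]1C`, is a five-membered cyclic sulfone with one carbon-carbon double bond in the ring. Its sulfur atom S1 bears two oxygen atoms and is bonded to C8 and to C9, a methylene carbon. C8 is a stereocentre as drawn, and C6 and C3 are the two ends of the ring double bond. The product side holds two molecules: the open-chain diene `[CH2:9]=[CH:3]/[C:6](=[CH:8]\C)C(=O)OCC` and sulfur dioxide, `O=[S:1]=O`. C9-S1 and C8-S1 break, and S1 ends in sulfur dioxide with its two oxygen atoms. No pair of atoms unbonded in the reactant is bonded in the products; what is new on the product side is the place of the double bonds. C3-C6 drops to a single bond. C9-C3 rises to a double bond and C6-C8 rises to a double bond. In the diene the chain runs C9, C3, C6, C8, which places the ester group on an inner carbon and the methyl group on a terminal one. The stereocentre at C8 is gone, and the diene is drawn with the ester group trans to the methyl group across C6-C8. For both reaction energies the reactant side's energy is taken off the product side's: a difference between the separate, relaxed molecules of the two sides; in this class one molecule becomes two; energies, geometries and harmonic frequencies alike come from B3LYP-D3(BJ)/def2-SVP, gas phase; 298.15 K, every species an ideal gas at 1 atm. In electronic energy the reaction energy is 11.5 kcal/mol, in free energy -6.1 kcal/mol: this step's correction comes to -17.6 kcal/mol. One molecule ends as two, so vibration has turned into free motion: the entropy term alone comes to -15.3 kcal/mol; the remaining -2.3 kcal/mol of the correction comes from zero-point energy and thermal enthalpy. Over 8,144 computed steps of every class in which one molecule becomes two (up to 24 non-hydrogen atoms), the median of the corrections is -15.1 kcal/mol and four in five fall between -17.1 kcal/mol and -13.3 kcal/mol; for a similar step of a class not counted here: take 15.1 kcal/mol off its electronic reaction energy; margin 2.0 kcal/mol. The margin is too narrow for some kinds of splitting, though, which take off about 18 kcal/mol. Narrowed to this class (493 counted steps) the median correction is -16.5 kcal/mol and four in five fall between -17.4 kcal/mol and -15.9 kcal/mol; this step lies under that range. The finer rule puts the reaction energy in free energy of a further step of the class at its electronic reaction energy less 16.5 kcal/mol, margin 0.9 kcal/mol, that range's farthest reach from its median; the margins told here describe the correction's spread, not the reaction energy's accuracy. This step by the coarser rule: -3.6 kcal/mol, against -6.1 kcal/mol from the calculation, a gap of 2.5 kcal/mol, outside that rule's margin of 2.0 kcal/mol. The class's rule yields 11.5 kcal/mol less 16.5 kcal/mol, that is -5.0 kcal/mol, and leaves 1.1 kcal/mol to the computed -6.1 kcal/mol: outside the class's margin of 0.9 kcal/mol; the nearer estimate is the class's. This step's electronic reaction energy is better taken from ωB97M-V/def2-TZVP, which on the same geometries gives +20.9 kcal/mol. In free energy that makes +3.3 kcal/mol, which is uphill, not downhill.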